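Study note, for later use. What the forecaster could see: the structures, the bonds that change, the level, the medium and what was asked. What it could not see: any number from the calculation. The step as drawn: `CC(C)(C)[C@H:9]([CH:7]=[CH2:8])[N+:1](C)(C)[O-:4]>>CC(C)(C)/[CH:9]=[CH:7]\[CH2:8][O:4][N:1](C)C`. As drawn, from left to right, this step is a [2,3]-Meisenheimer rearrangement of an allylic amine oxide.

Start with the left side. N1 bears two methyl groups and O4, and it is bonded to C9. Formally N1 is positive and O4 is negative. C9 bears a tert-butyl group and is bonded to C7, and C7 is doubly bonded to the terminal carbon C8. On the right, N1 is neutral and keeps its two methyl groups and O4. O4 is now bonded to C8, and the tert-butyl group stands on C9, which has a new double bond to C7. So C8-O4 forms and C9-N1 breaks, while C8-C7 drops to a single bond and C7-C9 rises to a double bond.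

The forecaster reasoned that C9-N1 would let go in the same motion as O4 attached to C8. The forecaster judged the charged pair of nitrogen and oxygen to be a weakly bound arrangement. It expected the neutral product, with its normal oxygen-carbon single bond, to lie far downhill. The forecaster reasoned that the tert-butyl group would make C9-N1 cheaper to stretch and would stabilise the developing alkene at C9. O4 was thought to attack the unsubstituted end at C8 with ease but to gain no stabilisation there. The forecaster inferred a figure for the barrier from these considerations.

The forecaster then turned to the transition state. It reasoned that a step this far downhill should have no late transition state. Both partial bonds should be substantially engaged for the cyclic electron flow, and the forecaster guessed a length for each of them. It concluded that the transition state would be central.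

Now the calculation, with the energy question taken up ahead of the geometry. Unless the sentence names something else, read every energy as electronic energy at ωB97M-V/def2-TZVP on geometries from B3LYP-D3(BJ)/def2-SVP in the gas phase and every barrier as measured from the reactant at its lowest located minimum. The step costs a 26.8 kcal/mol barrier at ωB97M-V/def2-TZVP//B3LYP-D3(BJ)/def2-SVP in the gas phase, in electronic energy, above the reactant at its lowest located minimum. The blind forecast of 23.0 kcal/mol for the barrier in electronic energy above the reactant at its lowest located minimum at ωB97M-V/def2-TZVP//B3LYP-D3(BJ)/def2-SVP in the gas phase was 3.8 kcal/mol too low. Going from one end of the step to the other, the calculation has a reaction energy of -15.7 kcal/mol at ωB97M-V/def2-TZVP//B3LYP-D3(BJ)/def2-SVP in the gas phase, in electronic energy, between the reactant and the product, each at its lowest located minimum.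

On to the geometry, beginning with the bond that breaks. The optimised structures have C9-N1 at 1.56 Å at the reactant end of the path and C9-N1 at 2.22 Å at the transition state. The forecast of 2.20 Å for C9-N1 was 0.02 Å too short, which counts as a hit. The bond that forms comes next, and here the computed path has C8-O4 at 1.43 Å at the product end of the path and C8-O4 at 2.32 Å at the transition state. The forecast of 2.05 Å for C8-O4 was 0.27 Å too short.

The motion across the saddle point is worth a note of its own, and it comes with a single imaginary frequency of 155i cm-1. C8-O4 makes up 60% of the stretching of the two forming and breaking bonds in the imaginary mode. C9-N1 makes up 40% of the stretching of the two forming and breaking bonds in the imaginary mode.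

Next, the electrons, and a convention to keep in mind for everything below. Charges are IAO charges and bond orders are Wiberg bond orders in the IAO basis, at B3LYP-D3(BJ)/def2-SVP. At the oxygen, the calculation sets O4 with a charge of -0.71 e at the reactant end of the path beside O4 with a charge of -0.49 e at the transition state. The nitrogen has N1 with a charge of 0.28 e at the reactant end of the path and N1 with a charge of 0.16 e at the transition state. At the two carbons that trade partners, the values are C8 with a charge of -0.28 e at the reactant end of the path with C8 with a charge of -0.20 e at the transition state, and then C9 with a charge of -0.02 e at the reactant end of the path with C9 with a charge of -0.10 e at the transition state.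

How far has each bond come at the saddle point? The two drawn bonds stand at C8-O4 with a bond order of 0.23 and C9-N1 with a bond order of 0.36. Within the allyl unit, the values are C7-C9 with a bond order of 1.32 and C8-C7 with a bond order of 1.64. Written as progress, C8-O4 has made 23% of its change in bond order, and C9-N1 has made 59% of its change in bond order. C9-N1 is further along than C8-O4 at the transition state. The two forming and breaking bonds have made 41% of their change in bond order on average at the transition state, and the computed path has a synchronicity of 0.56 at the transition state. The blind forecast that the transition state would be central holds: the transition state is central.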